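`C[N-:5][N+:1]#[C:6]c1ccccc1F.CN(C)[C:7]#[N:9]`

Two bonds have to be made, C6-N9 and N5-C7, and the drawing shows none that has to be broken outright: `C[N-:5][N+:1]#[C:6]c1ccccc1F.CN(C)[C:7]#[N:9]>>CN(C)[c:7]1[n:5](C)[n:1][c:6](-c2ccccc2F)[n:9]1`. As drawn, from left to right, this step is a 1,3-dipolar cycloaddition of a nitrile imine to a cyano group.

On the left stands the nitrile imine, a chain of three atoms: N5, N1 and C6. N5 carries a methyl group and the formal negative charge. N1 carries the formal positive charge and a triple bond to C6, and C6 carries the benzene ring, with a fluorine on the ring carbon next to the point of attachment. The partner is a cyano group, C7 triple-bonded to N9, and C7 carries the dimethylamino group. C6 and N5 are the two ends of the chain, C7 and N9 the two ends of the cyano group. The labels pair them off: C6 goes to N9, and N5 goes to C7. N1 gains no new partner and stays between N5 and C6.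

C6-N1 and N9-C7 are drawn as triple bonds on the left, and on the right both are bonds of the ring. The product is a five-membered ring of three nitrogens and two carbons, carrying the methyl group, the fluorinated benzene ring and the dimethylamino group, and both formal charges are gone. Around that ring the atoms run C7, N5, N1, C6, N9.

So much stands in the drawing; the rest comes from the calculation. Unless the sentence names something else, read every energy as electronic energy at B3LYP-D3(BJ)/def2-SVP in the gas phase and every barrier as measured from the complex of the two partners. By bond order is meant the Wiberg bond order in the IAO basis.

Now the path, starting at the reactant end. Along the path the bonds change in one stage. The pairs to look at are C6 with N9 and N5 with C7: once 1% of the stretch of the path in which the bonds change lies behind, the electronic energy at B3LYP-D3(BJ)/def2-SVP in the gas phase has come to 8.8 kcal/mol above the complex of the two partners; C6-N9 measures 2.42 Å (bond order 0.07), N5-C7 measures 2.66 Å (0.06).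

Where does the transition state lie? 26% of the stretch of the path in which the bonds change lies before the transition state. How far have the two new bonds come there, in bond order? The two forming bonds have made 18% of their change in bond order at the transition state, on average: by that measure (under 40% early, over 60% late) it is early; where it lies on the way, in per cent of the stretch, is another measure. How high does the path stand at that point? The climb comes out as a 12.3 kcal/mol barrier above the complex of the two partners, in electronic energy at B3LYP-D3(BJ)/def2-SVP in the gas phase. Beside it stands a 13.4 kcal/mol barrier above the complex of the two partners, in electronic energy at ωB97M-V/def2-TZVP//B3LYP-D3(BJ)/def2-SVP in the gas phase.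

Then look again at C6 with N9 and N5 with C7, the atom pairs that close the ring: once 99% of the stretch of the path in which the bonds change lies behind, the electronic energy at B3LYP-D3(BJ)/def2-SVP in the gas phase has come to 57.1 kcal/mol below the complex of the two partners; C6-N9 measures 1.40 Å (bond order 1.22), N5-C7 measures 1.46 Å (1.13).

The point at 99% of that stretch is not the path's end: its energy stands 19.3 kcal/mol above the minimum at the product end of the path. The step has a reaction energy of -76.4 kcal/mol between the minima at the two ends of the path, in electronic energy at B3LYP-D3(BJ)/def2-SVP in the gas phase.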